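Two bonds have to be made in `[N-:8]=[N+:7]=[O:6].CC(=O)[C:1]1=[CH:3]CCCC1>>CC(=O)[C@:1]12CCCC[C@H:3]1[O:6][N:7]=[N:8]2`, O6-C3 and N8-C1, while C3-C1 drops to a single bond and O6-N7 drops to a single bond. The step drawn here, read from left to right, is a 1,3-dipolar cycloaddition of nitrous oxide to an alkene. Two molecules stand on the left. One is `[N-:8]=[N+:7]=[O:6]`, nitrous oxide, a chain of three atoms, N8, N7 and O6, drawn with two double bonds, a formal negative charge on N8 and a formal positive charge on N7. The other, `CC(=O)[C:1]1=[CH:3]CCCC1`, is a six-membered carbon ring with C3-C1 as its one double bond; an acetyl group sits on C1 and one hydrogen sits on C3. One molecule stands on the right, `CC(=O)[C@:1]12CCCC[C@H:3]1[O:6][N:7]=[N:8]2`. Its nitrous oxide chain is closed onto C1 and C3 as a five-membered ring, running C3, O6, N7, N8, C1 around, and this ring shares C3-C1 with the six-membered carbon ring. The oxygen end of the chain is the one on the carbon with the hydrogen, and the nitrogen end is the one on the carbon with the acetyl group. The drawing of the product carries no formal charges, and it gives C1 and C3 each a defined configuration.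

Everything here is at B3LYP-D3(BJ)/def2-SVP in the gas phase, the geometries and harmonic frequencies too; the two reaction energies told here are taken between the separate, relaxed molecules of the two sides, as the product side's energy less the reactant side's; throughout this class two molecules become one. The electronic reaction energy of this step, -3.9 kcal/mol, becomes -1.1 kcal/mol with zero-point energy: the correction amounts to +2.8 kcal/mol. Zero-point energy is what vibrations hold even at absolute zero; two molecules end as one, so free motion has turned into further vibrations, and the product side holds more zero-point energy. Over all 22,029 computed steps in which two molecules become one, whatever their class, none larger than 28 non-hydrogen atoms, the correction has a median of +4.5 kcal/mol, and four in five lie between +3.4 kcal/mol and +5.6 kcal/mol; for a similar step of a class not counted here: add 4.5 kcal/mol to its electronic reaction energy; margin 1.1 kcal/mol. That count is mostly of cycloadditions, though, and a whole class of any kind can lie outside its margin. Counting this class alone, 152 steps give a median correction of +3.0 kcal/mol, four in five between +2.5 kcal/mol and +3.4 kcal/mol; the step told here stands inside that range. Knowing the class sharpens the estimate: add 3.0 kcal/mol to the electronic reaction energy of a further step to reach the one with zero-point energy, margin 0.5 kcal/mol (how far that range reaches from its median); it is the correction's spread that the margin measures: how accurate the reaction energy is at this level is another matter. The coarser rule, worked on this step, gives 0.6 kcal/mol where the calculation has -1.1 kcal/mol: 1.7 kcal/mol apart, outside the coarser rule's margin of 1.1 kcal/mol. With the class's median instead, -3.9 kcal/mol plus 3.0 kcal/mol makes -0.9 kcal/mol, 0.2 kcal/mol away from the computed -1.1 kcal/mol, inside the class's margin of 0.5 kcal/mol; on this step the class's rule is the closer of the two.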